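Question: for `COc1cc(C=O)c[c:4]c1N(C[CH:7]=[CH2:3])C(=O)Nc1cnc(C#N)cn1>>COc1cc(C=O)c[c:4]2c1N(C(=O)Nc1cnc(C#N)cn1)C[CH:7][CH2:3]2`, which bonds change, what does the transition state look like, how high does the barrier lie, and where does the step finish?

Answer: C4 is the radical carbon of the benzene ring. One of its ring neighbours bears a hydrogen, and the other bears the nitrogen. Next to that nitrogen-bearing carbon stands the carbon with the methoxy group, and the formyl group sits on the ring on the side of the hydrogen-bearing neighbour. The nitrogen also carries a urea carbonyl, which leads to a pyrazine ring with a cyano group, and an allyl group. In that allyl group a methylene links the nitrogen to C7, and C7 is doubly bonded to the terminal carbon C3. Comparing the two drawings, C3-C4 forms, so a ring closes. C3-C7 becomes a single bond, and C7 bears the unpaired electron in the product.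

The step is an attack of an aryl radical on an allyl group that makes a six-membered ring.

How far apart are C3 and C4 at the transition state, and what has become of C3-C7 there? The optimised structure has C3-C4 measuring 2.34 Å in the transition state, beside C3-C7 measuring 1.34 Å at the saddle. For comparison, the computation gives a C3-C4 distance of 1.51 Å at the product end of the path, C3-C7 measuring 1.32 Å at the path's reactant end and C3-C7 measuring 1.49 Å at the path's product end.

How high does the barrier lie? Here, the measure is gas-phase free energy (1 atm, 298 K, low modes treated after Grimme), from the minimum on the reactant side. The neural network potential OrbMol v2 gave coordinates and energies. The ring closure has a barrier that comes to 4.3 kcal/mol. One initial conformer lies behind the barrier.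

Where does the step finish? It closes with a reaction energy that comes to -38.3 kcal/mol between the minima at either end. The potential stands in for ωB97M-V in def2-TZVPD.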